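`CO[C:6]1=[N:1][C@H:8](c2cccc(C(F)(F)F)c2)[CH2:2]1`

Groups at the reacting atoms, as drawn: C6 carries a methoxy group through its oxygen, C8 carries one hydrogen and an aryl group, and C2 is a plain methylene with two hydrogens. The aryl group is a phenyl ring with a trifluoromethyl group meta to the ring carbon that is joined to C8. N1 has no substituent at all: it is bonded to C6 and to C8 and nothing else. The reactant is `CO[C:6]1=[N:1][C@H:8](c2cccc(C(F)(F)F)c2)[CH2:2]1`. Its ring has four atoms, three carbons and one nitrogen, and it holds one double bond, between the carbon that bears the methoxy group and the nitrogen. Going round it: C6, N1, C8, C2, back to C6. C8 is the one stereocentre of the molecule, drawn with a defined configuration.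

The step itself: C2-C8 breaks and the ring opens, while C2-C6 rises to a double bond, N1-C8 rises to a double bond and C6-N1 drops to a single bond. The product is `CO[C:6](/[N:1]=[CH:8]/c1cccc(C(F)(F)F)c1)=[CH2:2]`, an open chain running C2, C6, N1, C8, with a double bond at each end and a single bond in the middle. The methoxy group stays on C6, now an inner carbon of the chain. C2 is a terminal methylene with both its hydrogens. C8 keeps its hydrogen and its aryl group, with the trifluoromethyl group still meta; it is the other end of the chain and no longer a stereocentre. As drawn, the aryl group and C6 lie on opposite sides of the carbon-nitrogen double bond. N1 sits inside the chain, still with no substituent.

As drawn, this reaction is a four-electron ring opening of a 1-azetine; a card of that class is counted over 41 such reactions that we have computed ourselves, each with a path that joins its two ends; all of them are computed here along the path that forms the new carbon-nitrogen double bond in the (E) form, and start from a 2-methoxy-1-azetine with a group at position 4; of this reaction the same holds, and the card was counted without it. A barrier counts from the minimum at the reactant end of the path; all energies are electronic, at ωB97M-V/def2-TZVP//B3LYP-D3(BJ)/def2-SVP in the gas phase. On the card the middle eight tenths of the barriers run from 27.7 kcal/mol to 38.9 kcal/mol, around a median of 34.8 kcal/mol: that median is the estimate for this reaction. With each member left out in turn, the median of the others misses its barrier by 2.9 kcal/mol on the mean and comes within two kcal/mol for 54% of them. Computed for this reaction itself, the barrier is 34.3 kcal/mol. Against the card's middle eight tenths this barrier lies inside the span. The estimate came out 0.5 kcal/mol too high, a miss smaller than the card's mean error of 2.9 kcal/mol. At the saddle point, C2-C8: between 2.12 Å and 2.17 Å in eight of ten of the card's reactions, 2.16 Å in their median, which is the estimate, 2.16 Å in the calculation, 0.00 Å apart. As judged by how far its bonds have changed, the saddle point is central.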